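`C[C:3]1=[C:2](O)[C:8](=[O:6])[N:5](C)C1`

The bond to be made is N5-C3 and the bond to be broken is N5-C8, in the step `C[C:3]1=[C:2](O)[C:8](=[O:6])[N:5](C)C1>>C[C@:3]1([C:2](O)=[C:8]=[O:6])C[N:5]1C`. The steps of its class are taken from two public data sets and computed anew: those in which the same pattern of bonds between the same elements forms, breaks and changes in order.

The reactant, `C[C:3]1=[C:2](O)[C:8](=[O:6])[N:5](C)C1`, is a five-membered lactam. Its ring runs from N5 through C8, C2 and C3 to an unlabelled methylene carbon, which closes back onto N5. N5 is the amide nitrogen: it carries a methyl group and is bonded to the carbonyl carbon C8, which holds O6 by a double bond. C2 carries a hydroxyl group and C3 a methyl group, and these two atoms share the one carbon-carbon double bond of the ring, C2-C3. The hydroxyl group stands on that double bond, and the unit is an enol. N5 and C3 are not bonded in the reactant: each is joined to the methylene carbon, and they lie one atom apart.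

Beyond the two bonds named above, C2-C3 drops to a single bond and C8-C2 rises to a double bond in the same step. C8-O6 is drawn double on both sides of the arrow. What is new in the product, `C[N:5]1C[C@:3]1(C)[C:2](O)=[C:8]=[O:6]`, is a three-membered ring of N5, C3 and the methylene carbon, an aziridine, and a ketene unit on C3, in which C2 keeps its hydroxyl group and is doubly bonded to C8. C3 now bears its methyl group, the methylene carbon, N5 and C2, and it is drawn as a stereocentre. At the saddle point, four of the five labelled atoms form a ring, N5, C3, C2 and C8, and C8-O6, a bond that changes, lies outside it.

Barriers from the minimum at the reactant end of the path, in electronic energy, in the gas phase, on geometries optimised at B3LYP-D3(BJ)/def2-SVP. From B3LYP/def2-SVP to B3LYP-D3(BJ)/def2-SVP this step's barrier goes from 94.9 kcal/mol to 94.3 kcal/mol: by -0.6 kcal/mol. That move has a median of -0.4 kcal/mol in its class (181 steps computed alike) and runs from -1.1 kcal/mol to +0.1 kcal/mol in eight of ten: this step lies inside that span. A small median move, -0.4 kcal/mol: what counts on a next step of this class computed alike is the allowance, 0.7 kcal/mol around the barrier at B3LYP/def2-SVP with the median added: it held in eight of ten or more of these steps. On this step itself 94.9 kcal/mol with the median added gives 94.5 kcal/mol, 0.2 kcal/mol from the 94.3 kcal/mol at B3LYP-D3(BJ)/def2-SVP: within that allowance; with nothing added the two barriers lie 0.6 kcal/mol apart; this step is itself among the 181 steps counted.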